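`[SH-:8].N#Cc1ccc([CH2:7][Br:2])cc1`

Two bonds are at stake here: S8-C7 forms and C7-Br2 breaks. The whole reaction is `[SH-:8].N#Cc1ccc([CH2:7][Br:2])cc1>>N#Cc1ccc([CH2:7][SH:8])cc1.[Br-:2]`. The sulfur partner is the small anion `[SH-:8]`, one sulfur carrying one hydrogen and the negative charge. The carbon partner is `N#Cc1ccc([CH2:7][Br:2])cc1`, a benzene ring with a cyano group at one end and a bromomethyl group directly across from it. C7 is the methylene carbon of that side chain; it holds two hydrogens, the ring carbon and Br2. In the products, C7 holds S8 where Br2 used to be, giving the thiol `N#Cc1ccc(CS)cc1`, and the negative charge now sits on the free bromide `[Br-]`. The ring and the cyano group are drawn the same on both sides of the arrow.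

That leaves a handful of practical questions. How do the two bonds at C7 stand at the reactant end of the path? Do they change in one go, or is there a stop on the way? Where along the path does the top of the hill lie? And how high is that hill?

A word on conventions is needed to read what comes next: energies are given in electronic energy at B3LYP-D3(BJ)/ma-def2-SVP (with p functions on hydrogen) in a conductor-like polarizable continuum model of acetonitrile, unless something else is named, and a barrier is counted from the complex of the two partners; the geometries were optimised in that medium too. For the bonds, the bond orders are of Wiberg's kind, in the IAO basis.

Start at the reactant end and look at C7, with sulfur on one side and bromine on the other. In the calculation, 4% into the stretch of the path in which the bonds change, the electronic energy at B3LYP-D3(BJ)/ma-def2-SVP (with p functions on hydrogen) in a conductor-like polarizable continuum model of acetonitrile stands at 2.6 kcal/mol above the complex of the two partners; S8-C7 is 3.14 Å long (bond order 0.06), C7-Br2 is 2.06 Å long (0.86).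

The next thing to ask is whether the path holds any resting place between this point and the products. On that, along the path the bonds change in one stage.

Now for the top of the hill. According to the computed path, the transition state comes at 37% of the stretch of the path in which the bonds change. As for its character, judged by how far the bond changes have come, the transition state is early.

Beyond the top, the two distances at C7 are again the thing to watch, along with the energy. Here, 49% into the stretch of the path in which the bonds change, the electronic energy at B3LYP-D3(BJ)/ma-def2-SVP (with p functions on hydrogen) in a conductor-like polarizable continuum model of acetonitrile stands at 5.1 kcal/mol above the complex of the two partners; S8-C7 is 2.63 Å long (bond order 0.42), C7-Br2 is 2.52 Å long (0.37).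

Each of the two bonds also has its own marker on the path. For the new bond, S8-C7 is half changed at 55% of the stretch of the path in which the bonds change. For the old one, C7-Br2 is half changed at 42% of that stretch.

What remains is the height of the hill itself. The path's own level yields a 6.0 kcal/mol barrier in electronic energy above the complex of the two partners at B3LYP-D3(BJ)/ma-def2-SVP (with p functions on hydrogen) in a conductor-like polarizable continuum model of acetonitrile. A second energy evaluation on the same geometries returns an 11.4 kcal/mol barrier in electronic energy above the complex of the two partners at ωB97M-V/def2-TZVP//B3LYP-D3(BJ)/ma-def2-SVP (with p functions on hydrogen) in a conductor-like polarizable continuum model of acetonitrile.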